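`C[C:1]1=[C:4](C2CCCC2)[CH2:8][C:7](=[O:3])[CH2:9]1>>C[C:1]([C:4](C1CCCC1)=[CH2:8])=[CH2:9].[C-:7]#[O+:3]`

`C[C:1]1=[C:4](C(F)(F)F)[CH2:8][C:7](=[O:3])[CH2:9]1>>C[C:1]([C:4](C(F)(F)F)=[CH2:8])=[CH2:9].[C-:7]#[O+:3]`

The two reactions shown share their class: either one, taken from left to right as drawn, is a cheletropic loss of carbon monoxide from a cyclic ketone to a diene.

The two reactions differ in one group: the cyclopentyl member bears a cyclopentyl group on C4, and the trifluoromethyl member bears a trifluoromethyl group on that same atom. The left-hand side of each reaction holds one molecule, a five-membered ring of C1, C4, C8, C7 and C9 with a ketone at C7 and a double bond between C1 and C4. The right-hand side holds two molecules, an open-chain diene and carbon monoxide. The bond changes are the same for both members. C8-C7 and C9-C7 break, and C7 is then bonded to O3 alone. C7-O3 is double on the left-hand side and triple on the right-hand side, with formal charges on both atoms. C8-C4 rises to a double bond, C1-C9 rises to a double bond, and C4-C1 drops to a single bond. C8 and C9 are the methylene ends of the diene. On the left-hand side the changed group sits on C4, a ring atom of the double bond; on the right-hand side it sits on C4, an internal carbon of the diene. C4 is thus an atom whose bonds change, and C8 stands between it and C7.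

Only the level changes; the reaction energies stay electronic and in the gas phase; structures are not part of the comparison: reactants and products are those optimised at B3LYP-D3(BJ)/def2-SVP for both levels; a reaction energy is, for both members, the difference between the separate, relaxed molecules of the two sides, left-hand side subtracted from right-hand side; two reaction energies within 1.0 kcal/mol of each other are too close to call; otherwise the more negative one is named as the lower.

The reaction energies at M06-2X/def2-TZVP are 25.6 kcal/mol (the cyclopentyl member) and 24.3 kcal/mol (the trifluoromethyl member); the difference comes to 1.3 kcal/mol, and the lower value belongs to the trifluoromethyl member.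

At ωB97M-V/def2-TZVP, 27.4 kcal/mol is computed as the reaction energy of the cyclopentyl member, 26.4 kcal/mol as that of the trifluoromethyl member; the two differ by 1.0 kcal/mol: too close to call.

Run the trifluoromethyl member's reaction forwards and the cyclopentyl member's backwards, on paper: the energy of that exchange is the trifluoromethyl member's reaction energy less the cyclopentyl member's.

Between M06-2X/def2-TZVP and ωB97M-V/def2-TZVP the shifts in reaction energy are +1.8 kcal/mol for the cyclopentyl member, +2.1 kcal/mol for the trifluoromethyl member; with its sign, the difference is -1.3 kcal/mol before and -1.0 kcal/mol after the change, 0.3 kcal/mol apart.

For this class the count runs over 320 pairs, which draw on 264 reactions: 0.3 kcal/mol is the median size of a difference's change, 1.8 kcal/mol that of a reaction energy's shift; in eight pairs out of ten the change is 0.5 kcal/mol or less; 173 pairs can be ranked at M06-2X/def2-TZVP, and at ωB97M-V/def2-TZVP the ranking is unchanged in 154, reversed in none and lost, as too close, in 19; this pair is one of the pairs counted for the class.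

Given a further pair from this class, no correction is applied: the difference at M06-2X/def2-TZVP is taken over at ωB97M-V/def2-TZVP, and eight times out of ten that misses by 0.5 kcal/mol or less; the ranking is kept in 154 of 173 ranked pairs; a difference changes by 0.3 kcal/mol in the median, a reaction energy on its own shifts by 1.8 kcal/mol: at least twice as much; the counts compare one setting with the other and give no verdict on either level.

In this pair the difference changes by 0.3 kcal/mol, within the rule's 0.5 kcal/mol; the trifluoromethyl member lies lower at M06-2X/def2-TZVP, while at ωB97M-V/def2-TZVP no lower member can be named.

How often such an estimate holds was counted on some computed cases of the class; for further cases it may hold less often.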